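I start with the bonds to make and break in `CS[C:4](=[S:6])[O:9][c:7]1cccc(C2OCCO2)c1>>CS[C:4]([S:6][c:7]1cccc(C2OCCO2)c1)=[O:9]`: C7-S6 forms and C7-O9 breaks. The step drawn here, read from left to right, is a 1,3 shift of an aryl group from oxygen to sulfur in O-aryl thiono compounds.

Now the neighbours. C7 is a carbon of the benzene ring, and a five-membered ring with two oxygens stands meta to it. C4 carries the methylthio group and stays attached to both O9 and S6. In the drawn product O9-C4 rises to a double bond and C4-S6 drops to a single bond. So the aryl group moves from O9 to S6, and both stay on C4.

I have three questions. How stretched is the saddle point? How far has each bond come? What happens to the charge on O9 and S6 as C7 passes between them? I hold the energy back until the geometry is settled.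

I take the reactant as my yardstick, with a C7-O9 distance of 1.40 Å at the reactant end of the path. The saddle point shows 2.32 Å for C7-S6 and 1.88 Å for C7-O9 at the transition state. The product end has a C7-S6 distance of 1.79 Å at the product end of the path.

Next I need a measure of progress. Bond orders are Wiberg bond orders in the IAO basis and charges are IAO charges, at B3LYP-D3(BJ)/def2-SVP. I read a C7-S6 bond order of 0.51 at the transition state and a C7-O9 bond order of 0.41. C7-S6 has covered 50% of the way to its product bond order, and C7-O9 has covered 56% of the way to its product bond order. Around C4 the structure holds an O9-C4 bond order of 1.43 and a C4-S6 bond order of 1.32. The saddle point is central.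

Now the charges. Oxygen O9 has -0.29 e on O9 at the reactant end of the path and -0.37 e on O9 at the transition state. Sulfur S6 has -0.17 e on S6 at the reactant end of the path and -0.06 e on S6 at the transition state.

How high is the climb? Unless something else is named, barriers are counted from the minimum at the reactant end of the path and given in electronic energy, in the gas phase, at ωB97M-V/def2-TZVP//B3LYP-D3(BJ)/def2-SVP. The calculation gives a 42.4 kcal/mol barrier at ωB97M-V/def2-TZVP//B3LYP-D3(BJ)/def2-SVP in the gas phase, in electronic energy, above the minimum at the reactant end of the path.

Where does the step end? In the calculation it closes with a -13.8 kcal/mol reaction energy at ωB97M-V/def2-TZVP//B3LYP-D3(BJ)/def2-SVP in the gas phase, in electronic energy, between the minima at the two ends of the path.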